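`[CoH:1]<-1(<-[C-]#[O+])(<-[C-]#[O+])(<-[CH:2](CO/N=c2/[nH]cnc3n(cnc32)[C@H]2[C@@H]([C@@H]([C@H](O2)CO)O)O)=[CH2:4]1)<-[C-:3]#[O+]`

On both sides of the step we keep the same nucleoside arm: a ribose ring on a purine base, whose exocyclic nitrogen carries an oxygen and then the methylene on C2. The carbonyls also stay on the metal throughout. Here is the step on our board, a cobalt hydride holding an alkene side-on: `[CoH:1]<-1(<-[C-]#[O+])(<-[C-]#[O+])(<-[CH:2](CO/N=c2/[nH]cnc3n(cnc32)[C@H]2[C@@H]([C@@H]([C@H](O2)CO)O)O)=[CH2:4]1)<-[C-:3]#[O+]>>[Co:1](<-[C-]#[O+])([CH2:4][CH2:2]CO/N=c1/[nH]cnc2n(cnc12)[C@@H]1O[C@H](CO)[C@H]([C@H]1O)O)(<-[C-:3]#[O+])<-[C-]#[O+]`. The step is a hydride shift from cobalt to the inner carbon of a bound alkene. The ligands on Co1 at the start include three carbon monoxide ligands, and C3 is the carbon of one of them. C4 is the terminal methylene of the alkene, and C2 carries the nucleoside arm. C2-H1 forms while Co1-H1 and Co1-C2 turn into an agostic contact. In the end drawing we read a cobalt alkyl, with C4 on Co1.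

What does the drawing leave open? How does the alkene sit against the hydride at the outset? Where does C3 stand on Co1? What holds H1 once it has moved? Which spin state do we take, and what does the trip cost? A neural network potential named OrbMol v2 gave both energies and geometries; OrbMol v2 aims to copy ωB97M-V/def2-TZVPD, and a small network trained at that level on similar steps corrected both geometries and energies. All three points were computed as singlets.

Now we walk the shape. The alkene starts lined up with the bond from Co1 to H1. At the start C3 stands opposite H1 on Co1, and at the end it stands beside H1. At the end H1 and C2 are held by Co1 in an agostic contact that is not drawn. We follow the travelling hydrogen first. Co1-H1 is 1.48 Å at the start, 1.50 Å at the transition state and 1.74 Å at the end, and C2-H1 is 1.61 Å at the saddle point and 1.17 Å at the end. Then we turn to the hold of the metal on the carbons. At the start Co1-C2 is 2.24 Å, at the transition state 2.13 Å, at the end 2.22 Å, and at the saddle point Co1-C4 is 2.07 Å, at the end 1.96 Å. C2-C4 stands at 1.40 Å at the saddle point, against 1.36 Å at the start and 1.50 Å at the end. Next we sketch the angles around the moving hydrogen. The angle C4-Co1-H1 measures 87° at the saddle point, and the angle Co1-H1-C2 measures 87° at the transition state. We also track the carbonyl. Co1-C3 goes from 1.80 Å through 1.78 Å in the transition state to 1.79 Å.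

Energies come last on the board. Numbers mean gas-phase electronic energy, counted from the first minimum. We reach a saddle point 2.7 kcal/mol above the start. The barrier is that of a single starting conformer. Counted from the start, the final form is 5.1 kcal/mol lower, and we write down a barrier of 7.8 kcal/mol for the way back.

We end with our cautions. One barrier of the step, forward or back, is near the error of the method. Electronic energies hold no zero-point energy, while a hydrogen moves in this step. Forms with the ligands rearranged were not computed, and no other reactive group of the molecule was examined. Which carbon ends on cobalt was set by the drawing and not found by the calculation.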